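`c1cc([C@@H:3]2[CH:9]=[CH:7][CH2:4][N:8]=[N:5]2)co1`

Take the bonds C3-N5 and C4-N8 in `c1cc([C@@H:3]2[CH:9]=[CH:7][CH2:4][N:8]=[N:5]2)co1>>c1cc(/[CH:3]=[CH:9]\[CH:7]=[CH2:4])co1.[N:5]#[N:8]`: what has to be made and what has to be broken?

The step drawn here, read from left to right, is a retro-Diels-Alder loss of dinitrogen from a 3,6-dihydropyridazine to a diene.

The reactant is a six-membered ring, read round as C3, C9, C7, C4, N8, N5. Two bonds tie the carbons to the nitrogens, C3-N5 and C4-N8, and both break. Does a bond form between atoms that start apart? None does. N8-N5, drawn as a double bond in the ring, rises to a triple bond, and the two nitrogens leave as dinitrogen. And the carbons? C9-C7, the ring's carbon-carbon double bond, drops to a single bond, and C3-C9 and C7-C4 each rise to a double bond. That leaves the open chain from C3 to C4 in the diene. What sits at the reacting atoms? C3 carries one hydrogen and a furan ring, joined through a ring carbon that is not bonded to the oxygen, and C3 is a stereocentre in the reactant. C4 is a methylene carbon. In the diene, C3-C9 is drawn cis, with the furan ring and C7 on the same side.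

Barriers are heights above the reactant at its lowest located minimum; every structure stays as optimised in the gas phase; a solvent model changes the energy alone; one level serves throughout, B3LYP-D3(BJ)/def2-SVP, and the energies are electronic. For this step the calculation gives a barrier of 10.8 kcal/mol in a conductor-like polarizable continuum model of acetonitrile and of 11.4 kcal/mol in the SMD (solvation model based on density) continuum model of acetonitrile; the shift with the change of model is +0.6 kcal/mol. Looking at all 345 counted steps of this class, the median shift of the barrier is +0.7 kcal/mol; eight of ten lie between +0.5 kcal/mol and +0.9 kcal/mol; this step belongs to those counted and lies within that span. For a further step that belongs to this class, its barrier in the conductor-like model of acetonitrile plus 0.7 kcal/mol stands for the one in the SMD model of acetonitrile, in most cases within 0.2 kcal/mol, the span's greatest distance from the median; the margin is as wide as the shift scatters in the class and says nothing of a model's accuracy. Worked through for this step, 10.8 kcal/mol plus 0.7 kcal/mol equals 11.5 kcal/mol; in the SMD model of acetonitrile the calculation finds 11.4 kcal/mol; the two lie 0.1 kcal/mol apart, inside the margin; with nothing added the gap would be 0.6 kcal/mol.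

How often such an estimate holds was counted on some computed cases of the class; for further cases it may hold less often.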